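`C[C@@H]1[C@@H](C)[C@H:5]2[CH:2]=[N:1][C@:9]1(C)[N:6]=[N:3]2>>C[C@@H]1[C@@H](C)[CH:5]=[CH:2][N:1]=[C:9]1C.[N:3]#[N:6]`

`C[C@@H]1[C@@H](C(F)(F)F)[C@H:5]2[CH:2]=[N:1][C@:9]1(C)[N:6]=[N:3]2>>C[C@@H]1[C@@H](C(F)(F)F)[CH:5]=[CH:2][N:1]=[C:9]1C.[N:3]#[N:6]`

One class holds both reactions shown: taken from left to right as drawn, either one is a retro-Diels-Alder loss of dinitrogen from the bridged adduct of an azine and an alkene or allene.

One group is changed: the methyl member has a methyl group on a ring carbon where the trifluoromethyl member has a trifluoromethyl group. On the left-hand side of each reaction stands a bridged bicycle with bridgeheads C5 and C9. Three bridges of two atoms each join them: C2 and N1, double-bonded to each other; N3 and N6, also double-bonded; and two saturated carbons that carry no labels. On the right-hand side stand a six-membered ring and a separate molecule of dinitrogen. In both reactions C9-N6 breaks and N3-C5 breaks, so neither N3 nor N6 has a bond to carbon on the right-hand side. N6-N3 rises to a triple bond. C5-C2 rises to a double bond, C9-N1 rises to a double bond, and C2-N1 drops to a single bond. The changed group sits on the unlabelled bridge carbon bonded to C5. On the left-hand side that places it next to C5, a bridgehead. On the right-hand side it stands on that same ring carbon, next to C5, one end of the C5-C2 double bond. It sits on none of the atoms whose bonds change.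

The same structures, those optimised at B3LYP-D3(BJ)/def2-SVP, are used at both levels; reaction energies are ranked with their signs, the more negative being the lower, and not ranked at 1.0 kcal/mol or less apart; neither the kind of energy nor the medium changes: each number is an electronic reaction energy in the gas phase; both reaction energies are defined alike: the difference between the separate, relaxed molecules of the two sides, with the left-hand side subtracted.

The methyl member has a reaction energy of -31.5 kcal/mol at B3LYP-D3(BJ)/def2-SVP, the trifluoromethyl member one of -32.1 kcal/mol; neither is named as the lower, since 0.6 kcal/mol is too close to call.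

The methyl member's reaction energy at B3LYP-D3(BJ)/def2-TZVP amounts to -37.5 kcal/mol, the trifluoromethyl member's to -38.6 kcal/mol, so that the trifluoromethyl member lies 1.1 kcal/mol lower.

Subtracting the methyl member's reaction energy from the trifluoromethyl member's gives the energy of a formal exchange: the trifluoromethyl member's reaction forwards, the methyl member's backwards.

From B3LYP-D3(BJ)/def2-SVP to B3LYP-D3(BJ)/def2-TZVP, -6.0 kcal/mol is the shift of the methyl member's reaction energy and -6.5 kcal/mol that of the trifluoromethyl member's; with its sign, the difference is -0.6 kcal/mol before and -1.1 kcal/mol after the change, 0.5 kcal/mol apart.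

From 385 reactions of this class 416 pairs were formed and counted: by size, reaction energies shift by 5.7 kcal/mol in the median and differences change by 0.2 kcal/mol; eight in ten differences change by no more than 0.5 kcal/mol; ranking is possible at B3LYP-D3(BJ)/def2-SVP for 191 pairs: at B3LYP-D3(BJ)/def2-TZVP the ranking comes out the same in 182, opposite in none, too close to call in 9; this pair is one of the pairs counted for the class.

On a further pair from this class, no correction is applied: the difference at B3LYP-D3(BJ)/def2-SVP is taken over at B3LYP-D3(BJ)/def2-TZVP, and eight times out of ten that misses by 0.5 kcal/mol or less; in 182 of the 191 ranked pairs the lower member stays the same; for a single reaction energy the median shift is 5.7 kcal/mol: at least twice a difference's 0.2 kcal/mol; the counts compare one setting with the other and give no verdict on either level.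

Held against that rule, this pair's difference changes by 0.5 kcal/mol, within the rule's 0.5 kcal/mol; the call is too close at B3LYP-D3(BJ)/def2-SVP; at B3LYP-D3(BJ)/def2-TZVP the lower reaction energy belongs to the trifluoromethyl member.

How often such an estimate holds was counted on some computed cases of the class; for further cases it may hold less often.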